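Groups first, read straight off the drawing: `Cl[C:5]1=[CH:8]C[CH:9]=[CH:1]1.CCC/[CH:7]=[N:6]/C>>CCC[C@@H:7]1[C@H:9]2C[C@H:8]([C:5](Cl)=[CH:1]2)[N:6]1C`. In the five-membered ring, C5 carries the chlorine and is bonded to both C8 and C1, so the chlorine sits right next to the reacting carbon C8. A methylene links C8 to C9. On the imine, C7 carries a propyl group and N6 carries a methyl group.

The step drawn here, read from left to right, is a hetero-Diels-Alder reaction of a diene with a heterodienophile.

C9-C7 forms, and C8-N6 forms. C1-C5 rises to a double bond. C9-C1 drops to a single bond, C5-C8 drops to a single bond, and C7-N6 drops to a single bond. The transition state is endo, with propyl as the reference group, and its reacting atoms form a ring of six atoms.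

The forecaster reasoned that an imine with only alkyl groups would make a modest electronic match with the diene. The forecaster judged that the chlorine would perturb the frontier orbitals of the diene only slightly. It expected a barrier clearly higher than for a cyclopentadiene meeting an activated alkene. For the energy of the whole step, the forecaster reasoned that new sigma bonds would replace a carbon-carbon pi bond and a carbon-nitrogen pi bond. It expected the carbon-nitrogen exchange to pay less than the all-carbon analogue. The step should then be moderately downhill, short of a hydrocarbon cycloaddition.

How high is the barrier? Energies are given in electronic energy at ωB97M-V/def2-TZVP//B3LYP-D3(BJ)/def2-SVP in the gas phase and a barrier is counted from the separated molecules, unless something else is named. For this saddle point, the calculation gives a barrier that comes to 27.2 kcal/mol in electronic energy above the separated molecules at ωB97M-V/def2-TZVP//B3LYP-D3(BJ)/def2-SVP in the gas phase. The blind forecast of 27.0 kcal/mol for the barrier in electronic energy above the separated molecules at ωB97M-V/def2-TZVP//B3LYP-D3(BJ)/def2-SVP in the gas phase came out 0.2 kcal/mol too low, which counts as a hit.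

Now the other kinds of energy. Zero-point energy is the vibrational energy that a molecule keeps even in its lowest state. With that term included, the step has a barrier that comes to 29.2 kcal/mol in electronic energy with zero-point energy above the separated molecules at ωB97M-V/def2-TZVP//B3LYP-D3(BJ)/def2-SVP in the gas phase. Enthalpy comes next, with a barrier that comes to 28.4 kcal/mol in enthalpy above the separated molecules at ωB97M-V/def2-TZVP//B3LYP-D3(BJ)/def2-SVP in the gas phase. The harmonic treatment then brings a barrier that comes to 42.5 kcal/mol in free energy (harmonic, 1 atm) above the separated molecules at ωB97M-V/def2-TZVP//B3LYP-D3(BJ)/def2-SVP in the gas phase. Grimme's handling of the low modes brings a barrier that comes to 43.1 kcal/mol in free energy (low modes after Grimme, 1 atm) above the separated molecules at ωB97M-V/def2-TZVP//B3LYP-D3(BJ)/def2-SVP in the gas phase. Changing the standard state, the harmonic treatment has a barrier that comes to 40.6 kcal/mol in free energy (harmonic, 1 M) above the separated molecules at ωB97M-V/def2-TZVP//B3LYP-D3(BJ)/def2-SVP in the gas phase. The low-mode treatment has a barrier that comes to 41.2 kcal/mol in free energy (low modes after Grimme, 1 M) above the separated molecules at ωB97M-V/def2-TZVP//B3LYP-D3(BJ)/def2-SVP in the gas phase.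

Where does the step lead? It ends on a reaction energy of -10.6 kcal/mol in electronic energy between the minima at the two ends of the path at ωB97M-V/def2-TZVP//B3LYP-D3(BJ)/def2-SVP in the gas phase. The same path has a reaction energy of -6.1 kcal/mol in electronic energy between the minima at the two ends of the path at B3LYP-D3(BJ)/def2-SVP in the gas phase. The step also has a reaction energy of -15.6 kcal/mol in electronic energy between the separate, relaxed molecules of the two sides at ωB97M-V/def2-TZVP//B3LYP-D3(BJ)/def2-SVP in the gas phase. The blind forecast of -22.0 kcal/mol for the reaction energy in electronic energy between the separate, relaxed molecules of the two sides at ωB97M-V/def2-TZVP//B3LYP-D3(BJ)/def2-SVP in the gas phase came out 6.4 kcal/mol too low.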